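`C[C:8](=[CH2:7])[CH-:5][N+:1](C1CCC1)=[CH2:9]`

A cyclobutyl group sits on N1 and a methyl group on C8 in the step as drawn, `C[C:8](=[CH2:7])[CH-:5][N+:1](C1CCC1)=[CH2:9]>>C[C:8]1=[CH:5][N:1](C2CCC2)[CH2:9][CH2:7]1`. As drawn, from left to right, this step is a 1,5-electrocyclisation of a C-vinyl azomethine ylide. The reactant is an open chain of five atoms with a methylene end at each terminus: C7 is double-bonded to C8, C8 is singly bonded to C5, C5 is singly bonded to N1, and N1 is double-bonded to C9. C5 has one hydrogen and bears the formal negative charge, and its neighbour N1 bears the formal positive charge, so the chain as a whole is neutral. The product is a neutral molecule with a five-membered ring containing one nitrogen and one carbon-carbon double bond. Neither atom of the product bears a formal charge. C7 and C9, each with two hydrogens, are the atoms of the new bond, C9-C7. C5-C8 rises to a double bond. N1-C9 drops to a single bond, and C8-C7 drops to a single bond. No link between two atoms is gone on the product side. In the product, the methyl group on C8 stands on the ring double bond, and C5, the other end of that double bond, is bonded to N1. By reaction energy is meant the difference between the reactant and the product, each at its lowest located minimum; the geometries come from B3LYP-D3(BJ)/def2-SVP and stay the same at both levels; the comparison is of electronic energies in the gas phase. This step's reaction energy reads -39.3 kcal/mol at B3LYP-D3(BJ)/def2-SVP and -36.1 kcal/mol at B3LYP-D3(BJ)/def2-TZVP; that is a shift of +3.2 kcal/mol. Within the class, over 124 counted steps, the shift has its median at +2.9 kcal/mol; +2.3 kcal/mol to +3.9 kcal/mol holds eight of ten; among those counted, this step lies inside that span. Given a further step of the class, the estimate of the reaction energy at B3LYP-D3(BJ)/def2-TZVP is the value at B3LYP-D3(BJ)/def2-SVP plus 2.9 kcal/mol, usually to within 1.0 kcal/mol, as far as that span reaches from the median; the margin is on the shift between the two levels alone, not on how accurate either level is. Worked on this step, -39.3 kcal/mol plus 2.9 kcal/mol makes -36.4 kcal/mol; at B3LYP-D3(BJ)/def2-TZVP the calculation gives -36.1 kcal/mol, a gap of 0.3 kcal/mol, inside the margin.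

How often such an estimate holds was counted on some computed cases of the class; for further cases it may hold less often.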